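Let us start with what is drawn. The five-membered ring of `CO[c:4]1[cH:8][cH:3]o[cH:2]1` holds one ring oxygen, and the two carbons next to that oxygen are C2 and C3. The methoxy group sits on C4, which is the neighbour of C2, while C8 links C4 to C3 and bears only hydrogen. The partner `[CH2:7]=[O:6]` brings a methylene end, C7, and its oxygen, O6. In the product `CO[C:4]1=[CH:8][C@@H:3]2[O:6][CH2:7][C@H:2]1O2` C2-C7 forms and C3-O6 forms, so a bicycle with two oxygen bridges closes, and the methoxy group stays on C4.

What would one say with the structures alone? The forecaster reasoned that the methoxy group pushes electron density toward C2. It thought that C7 is the electrophilic end of the carbonyl group and that pairing it with C2 should help the climb. The forecaster argued that the stabilised ring must be disrupted before the new bonds are strong, so the climb should still cost something. For the reaction energy the forecaster reasoned that giving up this ring stabilisation and the carbonyl double bond would offset the gain from the new single bonds.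

Now we need energies, and a convention for them: what follows is electronic energy at ωB97M-V/def2-TZVP on geometries from B3LYP-D3(BJ)/def2-SVP in the gas phase wherever nothing else is named, with each barrier counted from the separated molecules. For the saddle point we then have a 16.2 kcal/mol barrier in electronic energy above the separated molecules at ωB97M-V/def2-TZVP//B3LYP-D3(BJ)/def2-SVP in the gas phase. On the climb, the blind forecast of 22.0 kcal/mol for the barrier in electronic energy above the separated molecules at ωB97M-V/def2-TZVP//B3LYP-D3(BJ)/def2-SVP in the gas phase lies 5.8 kcal/mol over the calculated value. The two sides of the reaction are separated by a reaction energy in electronic energy between the separate, relaxed molecules of the two sides at ωB97M-V/def2-TZVP//B3LYP-D3(BJ)/def2-SVP in the gas phase that comes to -8.5 kcal/mol. The blind forecast of -9.0 kcal/mol for the reaction energy in electronic energy between the separate, relaxed molecules of the two sides at ωB97M-V/def2-TZVP//B3LYP-D3(BJ)/def2-SVP in the gas phase lies 0.5 kcal/mol under the calculated value and counts as a hit.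

From where do we count? If we start at the complex, the same saddle point shows an 18.2 kcal/mol barrier in electronic energy above the complex of the two partners at ωB97M-V/def2-TZVP//B3LYP-D3(BJ)/def2-SVP in the gas phase. At the level of the geometries, counted from the complex of the two partners the barrier in electronic energy at B3LYP-D3(BJ)/def2-SVP in the gas phase is 3.8 kcal/mol higher than counted from the separated molecules. One caution: in a basis of this size each partner borrows the other's basis functions once the two are close, which lowers the complex and the transition state by a few kcal/mol against the separated molecules (basis-set superposition).

Next we keep the geometries and change the level: on the geometries optimised at B3LYP-D3(BJ)/def2-SVP, the saddle point's and those of the minima on both sides, the barrier in electronic energy above the separated molecules in the gas phase comes to 14.6 kcal/mol at B3LYP-D3(BJ)/def2-SVP, 14.5 kcal/mol at M06-2X/6-31G(d), 17.0 kcal/mol at M06-2X/def2-TZVP, 16.1 kcal/mol at ωB97X-D/def2-SVP and 16.2 kcal/mol at ωB97M-V/def2-TZVP. Against the geometry's own level, going from B3LYP-D3(BJ)/def2-SVP to M06-2X/6-31G(d)//B3LYP-D3(BJ)/def2-SVP, in electronic energy in the gas phase, moves the barrier, counted from the separated molecules, by 0.1 kcal/mol, which counts as about the same. With the triple-zeta set, going from B3LYP-D3(BJ)/def2-SVP to M06-2X/def2-TZVP//B3LYP-D3(BJ)/def2-SVP, in electronic energy in the gas phase, raises the barrier, counted from the separated molecules, by 2.4 kcal/mol. And for the remaining functional, going from B3LYP-D3(BJ)/def2-SVP to ωB97X-D/def2-SVP//B3LYP-D3(BJ)/def2-SVP, in electronic energy in the gas phase, raises the barrier, counted from the separated molecules, by 1.5 kcal/mol.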